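What happens to the trimethylsilyl group on this ketone, and how high is the climb?

Good question, so let us begin with the drawing. Here is the step: `COCC[C:2](=[O:1])[CH2:5][Si:6](C)(C)C>>COCC[C:2]([O:1][Si:6](C)(C)C)=[CH2:5]`. Read the left side first. C2 is the carbonyl carbon: it carries O1, a methoxyethyl chain and the methylene carbon C5. C5 in turn carries Si6, and Si6 bears three methyl groups. Between the two sides, Si6-O1 forms and Si6-C5 breaks. C2-O1 drops to a single bond and C5-C2 rises to a double bond. As drawn, from left to right, this step is a 1,3-shift of a silyl group from carbon to oxygen.

What would one guess from the structures alone? The forecaster reasoned that silicon should readily accept a fifth ligand. It expected O1 to begin bonding to Si6 while Si6-C5 was still nearly intact, and it expected Si6-O1 to run ahead of Si6-C5. The forecaster argued that the new silicon-oxygen bond should be much stronger than the silicon-carbon bond it would replace. It concluded that a step of that kind should have a central transition state. The forecaster expected one continuous stage with no intermediate. It reasoned that the barrier should come from the loss of the carbon-silicon bond, and that the strong new bond should keep it from climbing further.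

Now follow the path. The level is B3LYP-D3(BJ)/def2-SVP in the gas phase and the energies are given in electronic energy, unless something else is named; a barrier is counted from the minimum at the reactant end of the path. By bond order is meant the Wiberg bond order in the IAO basis. Look at Si6 between O1 and C5: at 2% of the stretch of the path in which the bonds change the electronic energy at B3LYP-D3(BJ)/def2-SVP in the gas phase is 12.4 kcal/mol above the minimum at the reactant end of the path, with Si6-O1 at 2.48 Å (bond order 0.08), Si6-C5 at 1.95 Å (0.79).

Where does the transition state lie? The transition state lies at 54% of the stretch of the path in which the bonds change. Back to the same two bonds at Si6: at 54% of the stretch of the path in which the bonds change the electronic energy at B3LYP-D3(BJ)/def2-SVP in the gas phase is 33.7 kcal/mol above the minimum at the reactant end of the path, with Si6-O1 at 1.98 Å (bond order 0.41), Si6-C5 at 2.31 Å (0.36).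

The climb to this saddle point comes out as a barrier of 30.3 kcal/mol in electronic energy above the minimum at the reactant end of the path at ωB97M-V/def2-TZVP//B3LYP-D3(BJ)/def2-SVP in the gas phase. Its counterpart on the path itself is a barrier of 33.7 kcal/mol in electronic energy above the minimum at the reactant end of the path at B3LYP-D3(BJ)/def2-SVP in the gas phase. The blind forecast of 30.0 kcal/mol for the barrier in electronic energy above the minimum at the reactant end of the path at B3LYP-D3(BJ)/def2-SVP in the gas phase lies 3.7 kcal/mol under the calculated value.

Next, the placing of that saddle point. The blind forecast that the transition state would be central holds: judged by how far the bond changes have come at the transition state, 55% on average (under 40% early, over 60% late), the transition state is central; the per cent of the stretch says where it lies on the way, which is another measure.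

Do the two bonds at Si6 change together or one after the other? At the transition state, Si6-C5 and Si6-O1 are about equally far along. The blind forecast that Si6-O1 would change before Si6-C5 along the path stays open: the calculation does not settle it.

On the shape of the path, the forecast that the path would run in one stage holds: the path runs in one stage.

Finally, the point at 54% of the stretch of the path in which the bonds change is not the path's end: its energy stands 41.4 kcal/mol above the minimum at the product end of the path. The step has a reaction energy in electronic energy between the minima at the two ends of the path at B3LYP-D3(BJ)/def2-SVP in the gas phase that comes to -7.7 kcal/mol.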